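What the forecaster could see was the drawn reaction and the bonds that change in it, and what it could not see was any number of the calculation. The reaction as drawn is `CC(C)[S@:1](=[O:2])[S:3][CH2:5]c1ccc(F)cc1>>CC(C)[S:1][OH:2].Fc1ccc([CH:5]=[S:3])cc1`. The step drawn here, read from left to right, is a syn elimination of a thiosulfinate over five centres, giving a thiocarbonyl compound and a sulfenic acid. S1 bears the isopropyl group and O2, and it is joined to S3. S3 is joined to C5, which bears H5 and a para-fluorophenyl ring. Across the arrow, H5 leaves C5 for O2: H5-O2 forms, H5-C5 breaks and S3-S1 breaks. C5-S3 rises to a double bond and S1-O2 drops to a single bond. O2, S1, S3, C5 and H5 make up the ring of five atoms at the transition state.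

The forecaster reasoned that the long and weak S3-S1 bond would stretch readily and would not demand much of the activation energy. It reasoned that the benzylic position of H5 would help, because the aryl ring should conjugate with the forming carbon-sulfur pi bond. The forecaster assumed that the para-fluorine and the isopropyl group would change little. The forecaster argued that this new pi bond would be weak, and it concluded that the step should not be strongly driven downhill. The forecaster inferred a single figure for the barrier from these effects. It expected H5-C5 to be stretched well beyond its resting length at the transition state, with H5 not yet fully on O2. It expected S3-S1 to be lengthened from its normal value as well. The forecaster expected both changes to be partway along, and it judged that the transition state would be central.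

Turning to the calculation, the saddle point has a single imaginary frequency of 1324i cm-1. The motion in that mode is shared between the bonds to H5: H5-C5 makes up 51% of the stretching of the three forming and breaking bonds in the imaginary mode, and H5-O2 makes up 49% of the stretching of the three forming and breaking bonds in the imaginary mode. S3-S1 makes up 0% of the stretching of the three forming and breaking bonds in the imaginary mode.

The height of this saddle point comes next. Unless the sentence names something else, read every energy as electronic energy at ωB97M-V/def2-TZVP on geometries from B3LYP-D3(BJ)/def2-SVP in the gas phase and every barrier as measured from the minimum at the reactant end of the path. On the medium, the barrier, counted from the reactant at its lowest located minimum, moves by 0.4 kcal/mol on the way from the gas phase into the SMD (solvation model based on density) continuum model of acetonitrile, at B3LYP-D3(BJ)/def2-SVP, in electronic energy: the two values count as about the same. With a second continuum, the barrier, counted from the reactant at its lowest located minimum, moves by 0.4 kcal/mol on the way from the gas phase into the SMD (solvation model based on density) continuum model of toluene, at B3LYP-D3(BJ)/def2-SVP, in electronic energy: the two values count as about the same. Across the methods, one set of structures, the saddle point and the minima on both sides as optimised at B3LYP-D3(BJ)/def2-SVP, gives a barrier in electronic energy above the minimum at the reactant end of the path in the gas phase of 14.7 kcal/mol at B3LYP-D3(BJ)/def2-SVP, 18.7 kcal/mol at B3LYP-D3(BJ)/6-31G(d), 19.6 kcal/mol at M06-2X/6-31G(d), 21.1 kcal/mol at PBE0-D3(BJ)/def2-TZVP and 24.9 kcal/mol at ωB97M-V/def2-TZVP. The blind forecast of 27.0 kcal/mol for the barrier in electronic energy above the minimum at the reactant end of the path at ωB97M-V/def2-TZVP//B3LYP-D3(BJ)/def2-SVP in the gas phase lies 2.1 kcal/mol over the calculated value. For the step as a whole, the calculation has a reaction energy that comes to 14.3 kcal/mol between the minima at the two ends of the path, in electronic energy at ωB97M-V/def2-TZVP//B3LYP-D3(BJ)/def2-SVP in the gas phase.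

The geometry of the ring is the next question. The optimised reactant has an H5-C5 distance of 1.10 Å at the reactant end of the path, and the saddle point has an H5-C5 distance of 1.37 Å at the transition state. The forecast of 1.38 Å for H5-C5 is 0.01 Å longer than the calculated value and counts as a hit. On the oxygen side, the saddle point has an H5-O2 distance of 1.23 Å, and the optimised product has an H5-O2 distance of 0.98 Å at the product end of the path. The sulfur-sulfur link comes out with an S3-S1 distance of 2.24 Å at the reactant end of the path and an S3-S1 distance of 2.56 Å at the transition state. The forecast of 2.65 Å for S3-S1 is 0.09 Å longer than the calculated value and counts as a hit. The saddle point also has an angle H5-C5-S3-S1 of -2° at the transition state.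

The electronic structure of the ring can be read in the same way. Here by bond order is meant the Wiberg bond order in the IAO basis, by charge the IAO charge, at B3LYP-D3(BJ)/def2-SVP. The computed saddle point has a bond order of 0.45 for H5-O2 at the transition state, a bond order of 0.43 for H5-C5 and a bond order of 0.44 for S3-S1. The bond order of H5-C5 at the transition state, 0.43, and that of S3-S1, 0.44, are about the same. Elsewhere in the ring the saddle point has a bond order of 1.31 for C5-S3 at the transition state and a bond order of 1.11 for S1-O2. For the migrating hydrogen, the calculation has 0.17 e on H5 at the reactant end of the path and 0.25 e on H5 at the transition state. For the oxygen that receives it, the charges are -0.80 e on O2 at the reactant end of the path and -0.65 e on O2 at the transition state. For the sulfur that bears this oxygen, they are 0.92 e on S1 at the reactant end of the path and 0.67 e on S1 at the transition state.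

How far have the bonds come at the saddle point? H5-O2 has made 52% of its change in bond order, and H5-C5 has made 55% of its change in bond order. S3-S1 has made 46% of its change in bond order. On average the three forming and breaking bonds stand at 51% of their change in bond order. H5-C5 and H5-O2 are about equally far along at the transition state, and along the path H5-C5 and H5-O2 change together. Along the path the bonds change in one stage. The blind forecast that the transition state would be central holds: the saddle point is central.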